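`C[C@@H:3]([CH:6]=O)[C:8](N)=[O:2]`

In the reaction as drawn, the carbon C3 bears a methyl group, a hydrogen, the formyl carbon C6 and the amide carbon C8: `C[C@@H:3]([CH:6]=O)[C:8](N)=[O:2]>>C/[CH:3]=[C:8](/N)[O:2][CH:6]=O`. In this step, as in every member of its class, a carbon-oxygen bond forms, a carbon-carbon bond breaks, a carbon-carbon single bond becomes a double bond and a carbon-oxygen double bond becomes a single bond; the members are steps that start from one molecule, all from two public data sets and recomputed here. Of a structure only the changing bonds, and which of them have an atom in common, decide on membership; 10 non-hydrogen atoms is the largest member's size.

What stands at each reacting atom in the reactant, `C[C@@H:3]([CH:6]=O)[C:8](N)=[O:2]`? C3 is a stereocentre, with four different substituents. C6 is the carbon of the formyl group and bears a hydrogen and a carbonyl oxygen. C8 bears the amino group and the carbonyl oxygen O2.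

How are the reacting atoms linked? Both carbonyl groups hang on C3, so that one carbon separates C6 from C8. C6 and O2 are unbonded in the reactant, with C3 and C8 lying between them along the chain.

Which bonds change? The formyl group passes from carbon to oxygen: C6-O2 forms and C3-C6 breaks. C3-C8 rises to a double bond, and C8-O2 drops to a single bond. At the saddle point, C3, C6, O2 and C8 form a ring of four atoms.

What is new in the product, `C/[CH:3]=[C:8](/N)[O:2][CH:6]=O`? A double bond joins C3 and C8, and C3 is a stereocentre no longer. C8 is now an alkene carbon bearing the amino group. O2 links C8 to the formyl group, as the single-bonded oxygen of a formate ester.

The two barriers are taken from the minimum at the reactant end of the path; one level serves throughout, B3LYP-D3(BJ)/def2-SVP in the gas phase, for geometries and harmonic frequencies too; in this class one molecule passes through the saddle point. Zero-point energy is what a molecule's vibrations keep at absolute zero; a barrier takes in its change from starting point to saddle point. In electronic energy the barrier is 47.6 kcal/mol, with zero-point energy 46.7 kcal/mol: this step's correction comes to -0.9 kcal/mol. 244 steps of the class are counted: their median correction is -2.4 kcal/mol, and four of five run from -3.3 kcal/mol to -1.3 kcal/mol; this step's correction lies over that range. With only the electronic barrier of a further step in hand: take off 2.4 kcal/mol, keep 1.1 kcal/mol as margin; at least four of five counted steps lay inside. Applied here the rule yields 45.2 kcal/mol, the calculation 46.7 kcal/mol; that leaves 1.5 kcal/mol, which is outside the margin.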